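In the reaction `C[C:5](=[C:4]=N)[NH2:9].[H]/[N:6]=[CH:8]\C>>[H]/N=[C:4](/[C:5](C)=[N:9]/[H])[CH:8](C)[NH2:6]`, C5 carries a methyl group and the amino nitrogen N9, and it stands next to C4, whose other double bond goes to a terminal imino nitrogen. A carbon-carbon bond forms, a hydrogen-nitrogen bond forms, a hydrogen-nitrogen bond breaks, a carbon-nitrogen single bond becomes a double bond, a carbon-carbon double bond becomes a single bond and a carbon-nitrogen double bond becomes a single bond: this step and the other members of its class, steps that start from two molecules, taken from a public data set and computed anew, share this pattern of bonds. For the class it counts which bonds change and which of them share an atom, nothing else in the molecules; no member has more than 10 non-hydrogen atoms. The other molecule is an imine: C8 bears a hydrogen and a methyl group and is doubly bonded to N6, which bears one hydrogen. N9 bears two hydrogens, one of them H9. The new bond C4-C8 joins the two molecules, and H9 passes from N9 to N6: N9-H9 breaks and N6-H9 forms. C5-C4 drops to a single bond, C5-N9 rises to a double bond and C8-N6 drops to a single bond. At the saddle point the reacting atoms C5, C4, C8, N6, H9 and N9 form a ring of six atoms. In the product C4 now bears C8, N9 is an imine nitrogen with one hydrogen on C5, and N6 is an amino nitrogen with two hydrogens on C8. Gas phase, electronic energies, barriers from the separated molecules; the geometries come from B3LYP-D3(BJ)/def2-SVP. 15.5 kcal/mol at B3LYP/def2-SVP, 8.8 kcal/mol at B3LYP-D3(BJ)/def2-SVP: this step's barrier moves by -6.7 kcal/mol between the two. Eight of ten of the 34 steps of its class computed alike show a move between -7.8 kcal/mol and -5.3 kcal/mol, with a median of -7.0 kcal/mol: this step lies inside that span. Take the barrier at B3LYP/def2-SVP of a next step computed alike and add the median of its class; the barrier at B3LYP-D3(BJ)/def2-SVP should lie within 1.7 kcal/mol of that: in the class itself that held for eight of ten or more of the steps. For this step the sum of 15.5 kcal/mol and the median is 8.5 kcal/mol; the barrier at B3LYP-D3(BJ)/def2-SVP is 8.8 kcal/mol, 0.3 kcal/mol away, within the allowance; without the median the distance is 6.7 kcal/mol. This step belongs to the 34 steps counted.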